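In `C/[CH:3]=[CH:13]/[CH2:10][O:1][c:2]1[cH:5][cH:6][c:8](C2CC2)[cH:11][cH:12]1>>C[C@H:3]([CH:13]=[CH2:10])[C@H:5]1[C:2](=[O:1])[CH:12]=[CH:11][C:8](C2CC2)=[CH:6]1` the bonds to be made and broken are C5-C3, which forms, and O1-C10, which breaks. Read the drawing the way you read any scheme. The chain sits on O1 through C10, and its far alkene carbon, C3, carries the methyl group. C2 carries the oxygen, C5 is the ring carbon next door, and the cyclopropyl group stands on C8, across the ring from C2.

The rest of the bookkeeping is plain from the product. C2-O1 rises to a double bond, so the ring ends up as a ketone. C5 keeps its hydrogen and gains the new carbon substituent. In the chain, C13-C3 drops to a single bond and C10-C13 rises to a double bond, which leaves a vinyl group on C3. In the ring, C6-C8 and C11-C12 rise to double bonds.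

As drawn, from left to right, this step is a Claisen-type [3,3]-sigmatropic rearrangement of an allyl vinyl or allyl aryl ether, sulfide or amine.

The saddle point and the minima on both sides were optimised at B3LYP-D3(BJ)/def2-SVP, and the other levels here are single points on those structures. At the saddle point, six of the labelled atoms form a ring, in a chair shape.

As a synthetic chemist I have two plain questions. How high is the barrier for this step, and how much does the number depend on the level used? What does the reaction energy come to at each level?

For what comes next, energies are given in electronic energy at B3LYP-D3(BJ)/def2-SVP in the gas phase and a barrier is counted from the reactant at its lowest located minimum, unless something else is named.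

Take the shifts first. The functional stays and the basis set changes in the first case: with B3LYP-D3(BJ)/def2-SVP as the reference, B3LYP-D3(BJ)/def2-TZVP//B3LYP-D3(BJ)/def2-SVP gives a barrier, counted from the reactant at its lowest located minimum, that is 2.1 kcal/mol lower, in electronic energy in the gas phase. Functional and basis set both change in the second: with B3LYP-D3(BJ)/def2-SVP as the reference, M06-2X/6-31G(d)//B3LYP-D3(BJ)/def2-SVP gives a barrier, counted from the reactant at its lowest located minimum, that is 8.0 kcal/mol higher, in electronic energy in the gas phase. The last two levels share one functional and differ in basis set. For the first of this pair, with B3LYP-D3(BJ)/def2-SVP as the reference, ωB97X-D/6-311+G(d,p)//B3LYP-D3(BJ)/def2-SVP gives a barrier, counted from the reactant at its lowest located minimum, that is 4.3 kcal/mol higher, in electronic energy in the gas phase. For the second, with B3LYP-D3(BJ)/def2-SVP as the reference, ωB97X-D/def2-TZVP//B3LYP-D3(BJ)/def2-SVP gives a barrier, counted from the reactant at its lowest located minimum, that is 6.1 kcal/mol higher, in electronic energy in the gas phase.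

Now the barriers themselves, in the same order. The reference level gives the step a barrier of 33.4 kcal/mol in electronic energy above the reactant at its lowest located minimum at B3LYP-D3(BJ)/def2-SVP in the gas phase. The change of basis set gives a barrier of 31.3 kcal/mol in electronic energy above the reactant at its lowest located minimum at B3LYP-D3(BJ)/def2-TZVP//B3LYP-D3(BJ)/def2-SVP in the gas phase. Next on the list stands a barrier of 41.4 kcal/mol in electronic energy above the reactant at its lowest located minimum at M06-2X/6-31G(d)//B3LYP-D3(BJ)/def2-SVP in the gas phase. The pair that shares a functional opens with a barrier of 37.7 kcal/mol in electronic energy above the reactant at its lowest located minimum at ωB97X-D/6-311+G(d,p)//B3LYP-D3(BJ)/def2-SVP in the gas phase. It closes with a barrier of 39.5 kcal/mol in electronic energy above the reactant at its lowest located minimum at ωB97X-D/def2-TZVP//B3LYP-D3(BJ)/def2-SVP in the gas phase.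

The reaction energies come in that order as well. The reference level has a 12.5 kcal/mol reaction energy in electronic energy between the reactant and the product, each at its lowest located minimum at B3LYP-D3(BJ)/def2-SVP in the gas phase. The entry beside it is an 11.8 kcal/mol reaction energy in electronic energy between the reactant and the product, each at its lowest located minimum at B3LYP-D3(BJ)/def2-TZVP//B3LYP-D3(BJ)/def2-SVP in the gas phase. Third comes a 13.8 kcal/mol reaction energy in electronic energy between the reactant and the product, each at its lowest located minimum at M06-2X/6-31G(d)//B3LYP-D3(BJ)/def2-SVP in the gas phase. Fourth stands an 8.5 kcal/mol reaction energy in electronic energy between the reactant and the product, each at its lowest located minimum at ωB97X-D/6-311+G(d,p)//B3LYP-D3(BJ)/def2-SVP in the gas phase. The list ends with a 10.6 kcal/mol reaction energy in electronic energy between the reactant and the product, each at its lowest located minimum at ωB97X-D/def2-TZVP//B3LYP-D3(BJ)/def2-SVP in the gas phase.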